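`Fc1cc(F)cc([C@:8]23O[C@H:2]([CH:5]=[CH:9]2)[C:6](C(F)(F)F)=[C:4]3C(F)(F)F)c1>>Fc1cc(F)cc(-[c:8]2o[cH:2][c:6](C(F)(F)F)[c:4]2C(F)(F)F)c1.[CH:9]#[CH:5]`

`FC(F)[C@@:8]12O[C@@H:2]([CH:5]=[CH:9]1)[C:6](C(F)(F)F)=[C:4]2C(F)(F)F>>FC(F)[c:8]1o[cH:2][c:6](C(F)(F)F)[c:4]1C(F)(F)F.[CH:9]#[CH:5]`

Each of the two reactions drawn here, read from left to right, is a retro-Diels-Alder loss of an alkyne from a 7-oxanorbornadiene to a furan.

Same in both: the bicyclic core and the bonds that change. Each reactant is a six-membered carbon ring with one oxygen atom bridging across it. The bridging oxygen is bonded to the bridgehead carbons C8 and C2, and it keeps both of these bonds throughout. Two carbon bridges join C8 to C2. One runs through C9 and C5, which each carry a hydrogen and share a double bond. The other runs through C4 and C6, which each carry a trifluoromethyl group and also share a double bond. C2 carries a hydrogen.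

Two bonds break: C8-C9 and C2-C5. No pair of unbonded atoms becomes bonded. In the same step, C8-C4 rises to a double bond, C6-C2 rises to a double bond, and C4-C6 drops to a single bond. C5-C9 ends up as a triple bond.

The changed group is the one on C8, an atom with a breaking bond. The 3,5-difluorophenyl member has a benzene ring there, attached through one ring carbon, with fluorine on both meta positions. The difluoromethyl member has a carbon bearing two fluorines and one hydrogen.

Each reaction gives acetylene from C5 and C9, plus a furan whose ring holds the oxygen, C8, C4, C6 and C2. The furan keeps the changed group on C8.

The two barriers have one kind of zero: the reactant at its lowest located minimum; two barriers that lie 1.0 kcal/mol or less apart count as too close to call; no structure is optimised anew in the solvent model: the geometries are the gas-phase ones; every barrier below is an electronic energy at B3LYP-D3(BJ)/def2-SVP.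

The 3,5-difluorophenyl member's barrier stands at 34.2 kcal/mol and the difluoromethyl member's at 37.0 kcal/mol in the gas phase: the 3,5-difluorophenyl member has the lower one, by 2.8 kcal/mol.

For the 3,5-difluorophenyl member the barrier in a conductor-like polarizable continuum model of toluene is 34.3 kcal/mol, for the difluoromethyl member it is 36.9 kcal/mol; the 3,5-difluorophenyl member's is the lower by 2.6 kcal/mol.

From the gas phase to the conductor-like model of toluene the 3,5-difluorophenyl member's barrier moves by +0.1 kcal/mol and the difluoromethyl member's by -0.1 kcal/mol; the gap, the difluoromethyl member's barrier less the 3,5-difluorophenyl member's, goes from +2.8 kcal/mol to +2.6 kcal/mol: a move of 0.2 kcal/mol.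

Across 202 counted pairs of 157 reactions in this class, the sizes of the moves have these medians: 0.1 kcal/mol for a barrier, 0.1 kcal/mol for a gap; for eight of ten gaps the move is 0.2 kcal/mol or less; of the 95 pairs whose gap is called in the gas phase, the order is kept in the conductor-like model of toluene by 93, turned round by none and too close to call for 2; this pair is among those counted.

If a further pair of this class is in question, the gap in the gas phase carries over to the conductor-like model of toluene as it is, within 0.2 kcal/mol in eight cases of ten; against a gap's 0.1 kcal/mol, a barrier's own median move is 0.1 kcal/mol: no more; none of these numbers says how accurate the continuum model is.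

Here the gap moves by 0.2 kcal/mol and so lies within the 0.2 kcal/mol that eight of ten keep; the order of the two holds, with the 3,5-difluorophenyl member the lower in the gas phase as in the conductor-like model of toluene.

How often such an estimate holds was counted on some computed cases of the class; for further cases it may hold less often.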